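`CO[C@@:11]12[CH:8]=[CH:6][C@@H:3]([O:9][C:4]1=O)[C:5](SC)=[CH:1]2>>CO[c:11]1[cH:8][cH:6][cH:3][c:5](SC)[cH:1]1.O=[C:4]=[O:9]`

`CS[C:5]1=[CH:1][C@:11]2(Cl)[C:4](=O)[O:9][C@H:3]1[CH:6]=[CH:8]2>>O=[C:4]=[O:9].CS[c:5]1[cH:3][cH:6][cH:8][c:11](Cl)[cH:1]1`

The two reactions shown share their class: either one, taken from left to right as drawn, is a retro-Diels-Alder loss of carbon dioxide from the bicyclic adduct of a 2-pyrone and an alkyne.

The single change between the two structures is the group on C11: a methoxy group in the methoxy member, a chloro group in the chloro member. Each left-hand side is one bicyclic molecule with the bridgeheads C11 and C3, joined by three bridges: C8 and C6, C1 and C5, and the carbonyl carbon C4 with O9. Each right-hand side holds two molecules: carbon dioxide, built from C4, O9 and the carbonyl oxygen, and a benzene ring of C11, C8, C6, C3, C5 and C1. The bond changes are the same in both members. C11-C4 and C3-O9 break, and the right-hand side joins no pair of atoms that was unjoined on the left. O9-C4 rises to a double bond. C8-C6 and C1-C5, drawn double on the left, and C11-C8, C11-C1, C6-C3 and C3-C5, drawn single there, are the ring bonds of the benzene ring on the right. On the left-hand side the changed group stands on C11, an atom of the breaking C11-C4 bond, and C3 is the opposite bridgehead. On the right-hand side it stands on the ring carbon C11, between C8 and C1.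

One definition serves both members: right-hand side less left-hand side, taken between the separate, relaxed molecules of the two sides; the same structures, those optimised at B3LYP-D3(BJ)/def2-SVP, are used at both levels; a difference of 1.0 kcal/mol or less is too close to call; above that, the lower reaction energy is the more negative or less positive one; the reaction energies compared are electronic ones, for the gas phase.

The reaction energies at B3LYP-D3(BJ)/def2-SVP are -51.2 kcal/mol (the methoxy member) and -50.0 kcal/mol (the chloro member): the methoxy member is lower in reaction energy by 1.2 kcal/mol.

The methoxy member's reaction energy at ωB97M-V/def2-TZVP amounts to -46.5 kcal/mol, the chloro member's to -45.5 kcal/mol; with a difference of 1.0 kcal/mol no lower member is named.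

Run the chloro member's reaction forwards and the methoxy member's backwards, on paper: the energy of that exchange is the chloro member's reaction energy less the methoxy member's.

From B3LYP-D3(BJ)/def2-SVP to ωB97M-V/def2-TZVP, +4.7 kcal/mol is the shift of the methoxy member's reaction energy and +4.5 kcal/mol that of the chloro member's; that takes the difference from +1.2 kcal/mol to +1.0 kcal/mol: a change of 0.2 kcal/mol.

For this class the count runs over 329 pairs, which draw on 247 reactions: a pair's difference changes by a median of 0.3 kcal/mol, against 3.7 kcal/mol for a reaction energy alone, both as sizes; in eight pairs out of ten the change is 0.6 kcal/mol or less; a lower member can be named at B3LYP-D3(BJ)/def2-SVP in 250 pairs: at ωB97M-V/def2-TZVP the same member is lower in 230, the other in none, and the call is too close in 20; this pair was itself counted for the class.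

Given a further pair from this class, take the difference as it stands at B3LYP-D3(BJ)/def2-SVP and use that value at ωB97M-V/def2-TZVP: eight pairs out of ten stay within 0.6 kcal/mol; the ranking is kept in 230 of 250 ranked pairs; a difference changes by 0.3 kcal/mol in the median, a reaction energy on its own shifts by 3.7 kcal/mol: at least twice as much; the 0.6 kcal/mol reflects how the differences scatter, not how accurate either level is.

Carried over unchanged, this pair's difference would be off by 0.2 kcal/mol, within the 0.6 kcal/mol allowed; the ranking that can be given at B3LYP-D3(BJ)/def2-SVP, with the methoxy member lower, is too close to call at ωB97M-V/def2-TZVP.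

How often such an estimate holds was counted on some computed cases of the class; for further cases it may hold less often.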